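`C[C@@H:9]1[CH:3]=[C:6](C2CC2)[O:5]1`

A methyl group and a hydrogen sit on C9, a hydrogen sits on C3, and a cyclopropyl group sits on C6, while O5 links C6 to C9: `C[C@@H:9]1[CH:3]=[C:6](C2CC2)[O:5]1>>C/[CH:9]=[CH:3]/[C:6](C1CC1)=[O:5]`. As drawn, from left to right, this step is a four-electron ring opening of a 2H-oxete.

What kind of molecule is the reactant? Its ring has four members, one oxygen and three carbons. Around that ring the atoms run C9, C3, C6, O5 and back to C9. C9 is the saturated ring carbon and a stereocentre as drawn, with single bonds to O5 and C3. C3 and C6 share the one double bond of the ring, and C6 carries O5 as well as the cyclopropyl group. The cyclopropyl group is a second ring, of three carbons, attached to C6 by a single bond.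

Which bonds change between reactant and product? O5-C9 breaks, and the ring opens at that point. C6-C3 drops to a single bond. O5-C6 rises to a double bond. C3-C9 rises to a double bond. No new bond joins two atoms that were apart in the reactant. The cyclopropyl group and the methyl group keep their bonds as drawn, each on its own carbon.

What is new in the product? It is an open chain, a ketone with a carbonyl group at C6 and a carbon-carbon double bond between C3 and C9, trans as drawn, with the methyl group and the carbonyl carbon on opposite sides. The stereocentre at C9 of the reactant is gone: C9 now bears one hydrogen and the methyl group.

Both barriers are electronic energies in the gas phase, counted from the reactant at its lowest located minimum, on geometries from B3LYP-D3(BJ)/def2-SVP. Between B3LYP-D3(BJ)/def2-SVP and B3LYP-D3(BJ)/def2-TZVP this step's barrier moves by -2.5 kcal/mol: from 24.2 kcal/mol to 21.7 kcal/mol. In its class, 206 steps computed alike, the same change comes to -1.8 kcal/mol in the median and to between -2.4 kcal/mol and -1.3 kcal/mol in eight of ten: this step lies under the lower end of that span. What to allow for on a next step of this class computed alike: 0.6 kcal/mol around the barrier at B3LYP-D3(BJ)/def2-SVP with the class's median added, as in eight of ten or more of these steps. For this step the sum did not come within the allowance: 22.4 kcal/mol, 0.7 kcal/mol from its barrier at B3LYP-D3(BJ)/def2-TZVP.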